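`O[c+:9]1[n-:3][cH:2][n:8][nH:6]1>>O[C:9]([N:3]=[C:2]=[NH:8])=[NH:6]` Of the ring nitrogen atoms, is the one without hydrogen in the nitrogen-nitrogen bond at its most positive at the transition state of the three places? As drawn, the reactant is a five-membered ring of two carbons and three nitrogens with a hydroxy group on one carbon; the product is an open chain. N8-H2 forms, while C2-H2 and N8-N6 break.

The IAO charges on the named atoms, at B3LYP-D3(BJ)/def2-SVP, in e, each at the reactant end of the path, at the transition state and at the product end: H2 0.16, 0.26, 0.30; C2 0.06, 0.24, 0.40; N3 -0.40, -0.45, -0.35; C9 0.39, 0.45, 0.44; N6 -0.16, -0.51, -0.52; N8 -0.26, -0.16, -0.41. N8 is the ring nitrogen drawn between the hydrogen-bearing carbon and the hydrogen-bearing nitrogen, and N8 is more positive at the transition state than at either end of the path: by 0.10 e than at the reactant end, by 0.25 e than at the product end. N6, its ring neighbour, carries a hydrogen and is bonded to the hydroxy-bearing carbon; among the named atoms N6 has become more negative by 0.35 e on the way to the transition state, more than any other. C2 is the ring carbon that holds the migrating hydrogen H2 in the reactant, and on the way to the transition state C2 has become more positive by 0.18 e: the largest such shift among the named atoms.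

Bond by bond, the Wiberg order (IAO basis, at B3LYP-D3(BJ)/def2-SVP) at the reactant end of the path, the transition state, the product end: N8-H2 0.00, 0.27, 0.88; C2-H2 0.94, 0.57, 0.01; N8-N6 1.15, 0.21, 0.02; N3-C2 1.28, 1.50, 1.81; C2-N8 1.60, 1.83, 2.06; C9-N3 1.47, 1.06, 1.02; C9-N6 1.24, 1.72, 1.81. The bond N8-N6 joins the two adjacent ring nitrogens, and N8-H2 is the new bond of the terminal nitrogen to hydrogen; of the bonds that form or break, N8-N6, which breaks, has come furthest at the transition state, 84% of its change in bond order, and N8-H2, which forms, least, 30%. Reactant end of the path, transition state, product end: in that order, the sum of the Wiberg orders of the changing bonds that end at one atom: N8 (N8-H2, N8-N6 and C2-N8): 2.75, 2.31, 2.96, the transition state's the lowest of the three; N6 (N8-N6 and C9-N6): 2.39, 1.93, 1.83, the transition state's neither the lowest nor the highest of the three by as much as 0.10; C2 (C2-H2, N3-C2 and C2-N8): 3.82, 3.90, 3.88, all three within 0.10 of each other. Highest at the transition state, by 0.10 or more against both ends, in 97, neither highest nor lowest by that much in 2, lowest in 1: that is how the sum of the orders of an atom's changing bonds stands in every 100 labelled nitrogen and oxygen atoms, in the steps computed for this set as this one was, that have two or more such bonds and are more positive at the transition state than at either end of the path; N8 is among the 1 with the lowest sum at the transition state. For this opening of the ring with transfer of H2 to N8, the calculation yields a barrier in electronic energy above the minimum at the reactant end of the path at ωB97M-V/def2-TZVP//B3LYP-D3(BJ)/def2-SVP in the gas phase that comes to 79.2 kcal/mol.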